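At the reactant end of the path the dipole and the alkene are still separate molecules, and every bond stands as drawn. The reaction reads `C[N+:1](=[CH2:9])[N-:6]C(=O)C(F)(F)F.CNC(=O)[CH:8]=[CH2:5]>>CNC(=O)[C@@H:8]1[N:6](C(=O)C(F)(F)F)[N:1](C)[CH2:9][CH2:5]1`. The step drawn here, read from left to right, is a 1,3-dipolar cycloaddition of an azomethine imine to an alkene.

The dipole, `[CH2:9]=[N+:1](C)[N-:6]C(=O)C(F)(F)F`, is built on a chain of three atoms: C9, N1 and N6. N1 carries a methyl group and a positive formal charge and is doubly bonded to the methylene carbon C9. N6, singly bonded to N1, carries a negative formal charge and the trifluoroacetyl group. The alkene, `[CH2:5]=[CH:8]C(=O)NC`, has C5 as its methylene end, and C8 bears the methylcarbamoyl group.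

In the drawn product, `CNC(=O)[C@H:8]1[CH2:5][CH2:9][N:1](C)[N:6]1C(=O)C(F)(F)F`, the formal charges are gone, and a five-membered ring holds two adjacent nitrogen atoms and three carbon atoms. Two bonds form: C9-C5 and N6-C8. C9-N1 drops to a single bond, and C5-C8 drops to a single bond. C8 keeps the methylcarbamoyl group, N6 keeps the trifluoroacetyl group and N1 keeps its methyl group, while C5 and C9 become neighbouring methylene links of the ring. The transition state on this path has the endo shape, with the carbonyl of the methylcarbamoyl group s-cis to the reacting C5-C8 double bond.

Energies and bond orders enter from here on. Unless the sentence names something else, read every energy as electronic energy at B3LYP-D3(BJ)/def2-SVP in the gas phase and every barrier as measured from the complex of the two partners. In the same way, by bond order is meant the Wiberg bond order in the IAO basis, by charge the IAO charge. The two distances to watch are those of the new bonds, C9-C5 and N6-C8: at 25% of the stretch of the path in which the bonds change, the electronic energy at B3LYP-D3(BJ)/def2-SVP in the gas phase is 7.7 kcal/mol above the complex of the two partners, with C9-C5 at 2.33 Å (bond order 0.22), N6-C8 at 2.47 Å (0.13).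

Where does the transition state lie? The transition state lies at 39% of the stretch of the path in which the bonds change. At this saddle point the calculation gives a barrier of 9.5 kcal/mol in electronic energy above the complex of the two partners at B3LYP-D3(BJ)/def2-SVP in the gas phase. The same structure, taken to a second level, carries a barrier of 14.4 kcal/mol in electronic energy above the complex of the two partners at ωB97M-V/def2-TZVP//B3LYP-D3(BJ)/def2-SVP in the gas phase.

Do the two new bonds change together or one after the other? Along the path N6-C8 lags behind C9-C5. At what point of the stretch does each of them reach half of its change? C9-C5 reaches half of its change at 43% of the stretch of the path in which the bonds change, and N6-C8 reaches half of its change at 65% of that stretch. How far have the two forming bonds come at the transition state? Early or late is judged here by the bond orders: on average the two forming bonds have come 33% of their way at the transition state (early under 40%, late over 60%), which makes it early; the place on the way, in per cent of the stretch, is a second measure. Along the path the bonds change in one stage.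

Attention then returns to C9-C5 and N6-C8: at 75% of the stretch of the path in which the bonds change, the electronic energy at B3LYP-D3(BJ)/def2-SVP in the gas phase is 5.1 kcal/mol below the complex of the two partners, with C9-C5 at 1.59 Å (bond order 0.91), N6-C8 at 2.01 Å (0.58). The path goes on beyond the point at 75% of that stretch: the energy there is still 25.1 kcal/mol above the minimum at the product end of the path. The calculation gives a reaction energy that comes to -30.2 kcal/mol in electronic energy between the minima at the two ends of the path at B3LYP-D3(BJ)/def2-SVP in the gas phase.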